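At the reactant end of the path the molecule is a single four-membered ring, and every question in this case starts from that ring. The reaction as drawn is `COC[C:7]1=[CH:2][C@@H:3](C)[O:1]1>>COC[C:7](/[CH:2]=[CH:3]/C)=[O:1]`. In the reactant, `COC[C:7]1=[CH:2][C@@H:3](C)[O:1]1`, the ring is made up of O1, C7, C2 and C3. C7 and C2 are joined by the ring's double bond, and O1 bridges C7 and C3 through two single bonds. C3 is the saturated ring atom: it carries a methyl group and one hydrogen, and it is a stereocentre. C2 carries one hydrogen. C7 carries the methoxymethyl side chain, which stands outside the ring, and none of the bonds of that chain changes in the step as drawn.

In the product, `COC[C:7](/[CH:2]=[CH:3]/C)=[O:1]`, no ring remains. O1 is bonded to C7 alone, as the oxygen of a ketone, and the stereocentre at C3 is gone. Setting the two drawings side by side gives the bookkeeping. O1-C3 breaks. O1-C7 rises to a double bond. C2-C3 rises to a double bond. C7-C2 drops to a single bond. One bond is therefore lost, and three change their order.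

The step drawn here, read from left to right, is a four-electron ring opening of a 2H-oxete.

Several things remain open at this stage. How high is the saddle point between the ring and the open chain? Where on the path does it lie? At what point of the path is O1-C3 half changed? In how many stages do the four bonds change? What follows is a computed path for one molecule, and it speaks for that molecule alone.

Two conventions apply to everything below. The level is B3LYP-D3(BJ)/def2-SVP in the gas phase and the energies are given in electronic energy, unless something else is named; a barrier is counted from the minimum at the reactant end of the path. In addition, by bond order is meant the Wiberg bond order in the IAO basis, by charge the IAO charge.

O1-C3 is the ring bond that is lost in this step. Its length and its bond order serve here as the running measure of where the molecule stands. A point near the start of the stretch shows where the atoms stand there. In the calculation, at 7% of the stretch of the path in which the bonds change the electronic energy at B3LYP-D3(BJ)/def2-SVP in the gas phase is 12.1 kcal/mol above the minimum at the reactant end of the path, with O1-C3 at 1.65 Å (bond order 0.82).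

The next place to look is the top of the climb. The computed path has a barrier in electronic energy above the minimum at the reactant end of the path at B3LYP-D3(BJ)/def2-SVP in the gas phase that comes to 21.8 kcal/mol. Beside it stands a barrier in electronic energy above the minimum at the reactant end of the path at ωB97M-V/def2-TZVP//B3LYP-D3(BJ)/def2-SVP in the gas phase that comes to 24.5 kcal/mol.

The place of that saddle point comes next. As for its position, the transition state comes at 51% of the stretch of the path in which the bonds change. Judged by how far the bond changes have come, the transition state is central. For the ring bond in question, O1-C3 is half changed at 54% of the stretch of the path in which the bonds change. The remaining question concerns the shape of the path as a whole. Along the path the bonds change in one stage.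

On the far side of the top, the same ring bond remains the one to inspect. The calculation finds that at 73% of the stretch of the path in which the bonds change the electronic energy at B3LYP-D3(BJ)/def2-SVP in the gas phase is 17.8 kcal/mol above the minimum at the reactant end of the path, with O1-C3 at 2.11 Å (bond order 0.27). At 73% of that stretch the path is not yet at its end: the energy there lies 47.4 kcal/mol above the minimum at the product end of the path. The step has a -29.6 kcal/mol reaction energy in electronic energy between the minima at the two ends of the path at B3LYP-D3(BJ)/def2-SVP in the gas phase.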